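As drawn in `COC(=O)[C@@H]1C[C@@H:8]2[C:7](C(=O)OC)=[CH:6][C@H:3]1[C:4](=O)[O:9]2>>COC(=O)[C@@H]1C[CH:8]=[C:7](C(=O)OC)[CH:6]=[CH:3]1.O=[C:4]=[O:9]`, C8 carries the ring oxygen O9 and stands next to C7, which bears an ester group and is double-bonded to C6. C3 is bonded to C6 and carries the carbonyl carbon C4. Another ester group sits on the ring carbon next to C3. C3-C4 and C8-O9 break, and C4 leaves with O9 as carbon dioxide. C3-C6 rises to a double bond, C4-O9 rises to a double bond, C7-C8 rises to a double bond, and C6-C7 drops to a single bond.

The step drawn here, read from left to right, is a retro-Diels-Alder loss of carbon dioxide from the bicyclic adduct of a 2-pyrone and an alkene.

From these structures the forecaster reasoned that a bridge of this kind should cleave in one stage, with a single transition state and no intermediate. The forecaster judged that the carbon-oxygen bond C8-O9 would be weaker than the carbon-carbon bond C3-C4, and it expected C8-O9 to lengthen first. It reasoned that the departing fragment would then take on carboxylate character, and it thought that positive character at C8 would spread into the alkene at C7. The forecaster argued that stretching C3-C4 first would put charge on the acyl carbon, which would be less favourable. The forecaster assumed that extrusions of this sort would need considerable heating, and it reasoned that the ester group on C7 should help by stabilising the developing charge and the diene, but it was mistaken about the charge, since this ester withdraws electrons and does not stabilise positive character at C8. The forecaster judged that forming this diene would release a moderate energy, and it expected the transition state to be central.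

What follows is electronic energy at B3LYP-D3(BJ)/def2-SVP in the gas phase wherever nothing else is named, with each barrier counted from the minimum at the reactant end of the path. The bond orders are of Wiberg's kind, in the IAO basis and the charges are IAO charges. The two bonds to watch along the path are C3-C4 and C8-O9. At 27% of the stretch of the path in which the bonds change the electronic energy at B3LYP-D3(BJ)/def2-SVP in the gas phase is 22.8 kcal/mol above the minimum at the reactant end of the path, with C3-C4 at 1.61 Å (bond order 0.83), C8-O9 at 1.91 Å (0.60).

Where does the transition state lie? The transition state comes at 52% of the stretch of the path in which the bonds change. As for C3-C4 and C8-O9, at 52% of the stretch of the path in which the bonds change the electronic energy at B3LYP-D3(BJ)/def2-SVP in the gas phase is 30.9 kcal/mol above the minimum at the reactant end of the path, with C3-C4 at 1.82 Å (bond order 0.55), C8-O9 at 2.16 Å (0.27).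

Do C3-C4 and C8-O9 change together or one after the other? C8-O9 reaches half of its change at 39% of the stretch of the path in which the bonds change, and C3-C4 reaches half of its change at 58% of that stretch. Concerning the sequence, the blind forecast that C8-O9 would change before C3-C4 along the path holds: along the path C8-O9 changes before C3-C4.

The height of this saddle point comes out as a barrier in electronic energy above the minimum at the reactant end of the path at ωB97M-V/def2-TZVP//B3LYP-D3(BJ)/def2-SVP in the gas phase that comes to 37.5 kcal/mol. A second figure for the same saddle point is a barrier in electronic energy above the minimum at the reactant end of the path at B3LYP-D3(BJ)/def2-SVP in the gas phase that comes to 30.9 kcal/mol. The blind forecast of 30.0 kcal/mol for the barrier in electronic energy above the minimum at the reactant end of the path at B3LYP-D3(BJ)/def2-SVP in the gas phase lies 0.9 kcal/mol under the calculated value and counts as a hit.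

On the place of the saddle point, the blind forecast that the transition state would be central holds: judged by how far the bond changes have come at the transition state, 55% on average (under 40% early, over 60% late), the transition state is central; the per cent of the stretch says where it lies on the way, which is another measure. The blind forecast that the path would run in one stage holds: the path has a single stage.

The point at 52% of the stretch of the path in which the bonds change is not the path's end: its energy stands 38.0 kcal/mol above the minimum at the product end of the path. The step as a whole carries a reaction energy of -7.1 kcal/mol in electronic energy between the minima at the two ends of the path at B3LYP-D3(BJ)/def2-SVP in the gas phase.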